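The groups on the reacting atoms can be read from the drawn reaction, `COC(=O)[CH:1]=[N+:5]=[N-:3].CCS(=O)(=O)[C:9]#[N:4]>>CCS(=O)(=O)[C:9]1=[N:4][N:3]=[N:5][C@@H:1]1C(=O)OC`. C1 carries one hydrogen and a methyl ester group, attached through the ester's carbonyl carbon; C9 carries an ethylsulfonyl group, attached through sulfur. As drawn, from left to right, this step is a 1,3-dipolar cycloaddition of a diazo compound to a nitrile.

The diazo partner `COC(=O)[CH:1]=[N+:5]=[N-:3]` is methyl diazoacetate. Its chain of three heavy atoms runs from C1 through N5 to N3: N5, in the middle, has a formal positive charge and N3, at the end, a formal negative charge. The nitrile `CCS(=O)(=O)[C:9]#[N:4]` is ethanesulfonyl cyanide, a cyano group on sulfur: C9 is triple-bonded to N4, and N4 bears no other atom. The sulfur holds two oxygens and an ethyl group, and none of these atoms enters a changing bond; the same is true of the ester group on C1.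

Two bonds form: C1-C9 joins the diazo carbon to the cyano carbon, and N3-N4 joins the end nitrogen of the diazo group to the cyano nitrogen. C1-N5 drops to a single bond, and C9-N4, triple in the reactant, is drawn double in the product. N5-N3 is drawn as a double bond on both sides of the arrow. At the saddle point the reacting atoms form a ring of five atoms, and the ester's carbonyl group is s-cis to the C1-N5 bond. The product holds a new five-membered ring of two carbons and three nitrogens, free of formal charges; C1 now bears hydrogen, the ester group, C9 and N5 and is drawn as a stereocentre, and C9 keeps the ethylsulfonyl group.

Electronic energies in the gas phase, barriers from the separated molecules; both levels on geometries from B3LYP-D3(BJ)/def2-SVP. +8.4 kcal/mol: by so much this step's barrier moves from B3LYP-D3(BJ)/def2-SVP, 3.6 kcal/mol, to ωB97M-V/def2-TZVP, 12.0 kcal/mol. Its class, 44 steps computed alike, has a median of +3.5 kcal/mol for that change, with eight of ten from +2.9 kcal/mol to +6.3 kcal/mol: this step lies over the upper end of that span. For a next step of this class computed alike: add the class's median to the barrier at B3LYP-D3(BJ)/def2-SVP and allow for 2.8 kcal/mol: in eight of ten or more of these steps the sum lay that near the barrier at ωB97M-V/def2-TZVP. On this step itself 3.6 kcal/mol with the median added gives 7.1 kcal/mol, 4.9 kcal/mol from the 12.0 kcal/mol at ωB97M-V/def2-TZVP: outside that allowance; without the median added the miss is 8.4 kcal/mol; this step is one of the 44 steps counted.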